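Going from left to right across `c1coc([C:3](CCC/[CH:9]=[CH:4]/[CH:5]=[CH2:7])=[CH2:6])n1>>c1coc([C@@:3]23CCC[C@@H:9]2[CH:4]=[CH:5][CH2:7][CH2:6]3)n1`, C7-C6 and C9-C3 have to be made, and neither bond is present on the left. The step drawn here, read from left to right, is an intramolecular Diels-Alder reaction. The backbone of the molecule on the left is a single open chain with two unsaturated parts. One part is the diene, which runs C9, C4, C5, C7, with its double bonds at C4-C9 and C7-C5; C7 is a methylene end, and C9 carries one hydrogen. The other part is the alkene C6-C3. C6 is a methylene end, and C3 bears an oxazole ring, joined through the ring carbon that lies between oxygen and nitrogen. A chain of three methylene groups links C3 to C9. The molecule on the right has two fused carbon rings. A six-membered ring of C3, C9, C4, C5, C7 and C6 shares the new bond C9-C3 with a five-membered ring made up of C3, C9 and the three methylene groups. C4-C9, C7-C5 and C6-C3 each drop to a single bond, and C5-C4 rises to a double bond. On the right, C3 carries the oxazole ring, a methylene group of the chain, C9 and C6.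

Both levels are run on one set of geometries, from B3LYP-D3(BJ)/def2-SVP; a reaction energy is the difference between the reactant and the product, each at its lowest located minimum; the energies are electronic, in the gas phase. For this step the calculation gives a reaction energy of -30.6 kcal/mol at B3LYP-D3(BJ)/def2-SVP and of -24.4 kcal/mol at B3LYP-D3(BJ)/def2-TZVP; the shift is +6.2 kcal/mol. In this class, with 360 steps counted, the same change of level shifts the reaction energy by +6.1 kcal/mol in the median, by +5.0 kcal/mol to +7.9 kcal/mol in eight of ten; this step is among those counted and lies inside that span. As to a further step of the class, add 6.1 kcal/mol to its reaction energy at B3LYP-D3(BJ)/def2-SVP to estimate the one at B3LYP-D3(BJ)/def2-TZVP, usually to within 1.8 kcal/mol, that span's farthest reach from its median; what the margin covers is the shift's spread among the counted steps, not the error of either level. On this step: -30.6 kcal/mol plus 6.1 kcal/mol gives -24.5 kcal/mol, against -24.4 kcal/mol at B3LYP-D3(BJ)/def2-TZVP, 0.1 kcal/mol away, inside the margin.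

How often such an estimate holds was counted on some computed cases of the class; for further cases it may hold less often.

B3LYP-D3(BJ)/def2-TZVP puts this step's reaction energy too high: on the same geometries ωB97M-V/def2-TZVP gives -35.5 kcal/mol.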